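`[Pd:1]<-1(<-[P:4](c2ccccc2)(c2ccccc2)c2ccccc2)([c:5]2ccc(C)c(Cc3cnc4c(c(nc(N)n4)N)c3C)c2)([Br:6])<-[CH2:2]=[CH2:3]1`

A: The organic partner is an aryl ring bonded to Pd1 through C5. It carries a methyl group and, through a methylene link, a pyridine fused to a pyrimidine, with amino groups on the pyrimidine and a further methyl on the pyridine.

B: And the step itself?

A: Here it is: `[Pd:1]<-1(<-[P:4](c2ccccc2)(c2ccccc2)c2ccccc2)([c:5]2ccc(C)c(Cc3cnc4c(c(nc(N)n4)N)c3C)c2)([Br:6])<-[CH2:2]=[CH2:3]1>>[Pd:1]1<-2(<-[P:4](c3ccccc3)(c3ccccc3)c3ccccc3)([Br:6])<-[cH]3cc(C)c(c[c:5]32[CH2:2][CH2:3]1)Cc1cnc2nc(N)nc(c2c1C)N`. The step is an insertion of an alkene into a bond between palladium and an aryl carbon.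

B: The ligands of Pd1 at the start include triphenylphosphine and bromide. Ethylene, held side-on through C2 and C3, completes the set.

A: Behind structures and energies stands OrbMol v2 (a neural network potential).

B: What happens to the bonds around the metal?

A: In the drawing C5-C2 forms while Pd1-C2 breaks and Pd1-C5 loosens. In the end structure C3 is bonded to Pd1 and C2 to C5, which makes an arylethyl chain on the metal. At the end the ring that moved is held side-on by Pd1, through C5 and a neighbouring carbon, drawn as two arrows.

B: How are the groups arranged on Pd1?

A: On Pd1, C5 lies opposite Br6 at the start and C3 opposite P4 at the end; forms with the ligands rearranged were not computed. At the start the alkene already lies in the plane of the other ligands, and the cost of turning it from an upright form is not counted.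

B: The forecaster saw the structures, the type of step, the method and a remark on the start, but no number. The forecaster read the metal as a neutral palladium centre with the alkene next to the aryl and opposite the phosphine, a geometry ready for insertion as drawn. It reasoned that the phosphine, a strong donor, weakened the hold on the alkene and lifted the start a little, which helped. The retained bromide, however, left the metal less electrophilic and the alkene less activated than in a cationic analogue, and it therefore looked for a moderate barrier, above the cationic range. It judged the methyl and the heteroaryl arm too remote from C5 to do more than donate a little electron density, and it took unsubstituted ethylene to add no strain. It pictured a cyclic saddle point, with the pi system of the aryl bridging toward C2 and the ipso carbon staying on the metal, and Pd1-C5 therefore stretching only a little. Trading a pi bond for a sigma bond seemed favourable to it, but the contact with the ring looked like weak compensation for the lost alkene, and it settled on moderate exothermicity.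

A: How far has the new bond formed at the saddle point?

B: C5-C2 stands at 1.94 Å at the saddle point, against 2.70 Å at the start and 1.52 Å at the end. On C5-C2 at the transition state the forecaster named 2.00 Å, which is 0.06 Å too long.

A: And the bond from the metal to the migrating carbon?

B: Pd1-C5 is 2.02 Å at the start and 2.12 Å at the saddle. The guess of 2.07 Å for Pd1-C5 in the transition state proved 0.05 Å too short.

A: What about the ethylene carbons?

B: Pd1-C2 is 2.36 Å at the start, 2.34 Å at the saddle and 2.64 Å at the end. At the transition state Pd1-C3 is 2.07 Å, at the end 2.03 Å. At the start C3-C2 is 1.35 Å, at the saddle point 1.43 Å, at the end 1.52 Å.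

A: And the phosphine and the bromide?

B: Pd1-P4 passes from 2.28 Å at the start to 2.35 Å at the saddle point and to 2.42 Å at the end. Pd1-Br6 is 2.54 Å at the start, 2.47 Å in the transition state and 2.44 Å at the end. The angle P4-Pd1-Br6 is 89° at the start, 90° at the saddle and 90° at the end.

A: Now the energies.

B: OrbMol v2 approximates ωB97M-V/def2-TZVPD; a small network trained at that level on similar steps corrected its electronic energies. Zero-point energy is left out of the electronic energies. Barriers are counted from the first minimum, in gas-phase electronic energy. The path passes through a saddle point 15.7 kcal/mol above the start. A single initial conformer underlies the barrier. The guess of 19.0 kcal/mol for the barrier proved 3.3 kcal/mol too high.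

A: And the step overall?

B: The end lies 2.5 kcal/mol below the start, and the profile carries a barrier that comes to 18.2 kcal/mol for the way back. The forecast of -14.0 kcal/mol for end minus start proved 11.5 kcal/mol too low.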